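For the step `C1=[N:4][CH2:3][CH2:6]CO1>>C(OC[CH3:6])=[N+:4]=[CH-:3]`, how high is the barrier, and what margin belongs to a further step of its class? In the reactant, a six-membered ring of four carbons, one nitrogen and one oxygen, C3 and C6 are neighbouring methylene carbons, and C3 stands next to N4. In this step a carbon-hydrogen bond forms, a carbon-carbon bond breaks, a carbon-hydrogen bond breaks and a carbon-nitrogen single bond becomes a double bond; the steps of its class, steps that start from one molecule, taken from two public data sets and computed anew, all share this pattern of bonds between the same elements. The sorting looks at the changing bonds and at which of them share an atom, at nothing beyond in the molecule; the members hold up to 10 non-hydrogen atoms. N4 has a double bond to a ring carbon that carries one hydrogen and the ring oxygen, and a single bond to C3. C3 carries H3 and one further hydrogen. C6 carries two hydrogens and is bonded to a third methylene carbon, the one on the ring oxygen. The ring opens at C6-C3, which breaks. C3-H3 breaks and C6-H3 forms in the same step, and N4-C3 rises to a double bond. The product is an open chain: C6 is now the methyl end of an ethoxy group on the former ring carbon, N4 bears a formal positive charge between two double bonds, and C3 bears one hydrogen and a formal negative charge. At the saddle point three of the four named atoms form a ring, and the fourth lies outside it. Both barriers count from the minimum at the reactant end of the path, at B3LYP-D3(BJ)/def2-SVP in the gas phase, with geometries and harmonic frequencies of that level; in this class one molecule passes through the saddle point. The zero-point energy is the vibrational energy left at absolute zero; the saddle point's share less the starting point's is added to the electronic barrier. With zero-point energy the barrier of this step reads 76.5 kcal/mol, in electronic energy 81.8 kcal/mol: they differ by the correction, -5.3 kcal/mol. The class is counted over 89 steps: their median correction is -5.0 kcal/mol, and four in five of them fall between -5.6 kcal/mol and -4.2 kcal/mol; the step told here lies inside that range. The rule to carry over: electronic barrier less 5.0 kcal/mol gives the barrier with zero-point energy, within 0.8 kcal/mol for at least four in five counted steps. Here: 76.8 kcal/mol with the median correction, 76.5 kcal/mol by the calculation: 0.3 kcal/mol apart, inside the margin. On the same geometries the more reliable ωB97M-V/def2-TZVP gives this step an electronic barrier of 89.2 kcal/mol.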